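`C[Si](C)(C)[C:1](=[CH2:4])[CH2:9][O:7][S@@:3](C)=O>>C[Si](C)(C)[C:1]([CH2:4][S@:3](C)(=O)=[O:7])=[CH2:9]`

`CC(C)(C)O[C:1](=[CH2:4])[CH2:9][O:7][S@:3](C)=O>>CC(C)(C)O[C:1]([CH2:4][S@@:3](C)(=O)=[O:7])=[CH2:9]`

As drawn, from left to right, either reaction is a [2,3] rearrangement of an allyl sulfinate to an allyl sulfone.

Both reactions run through the same labelled atoms. Each reactant has a methylene end, C4, doubly bonded to C1, and C1 also holds the methylene carbon C9, which is joined through O7 to the sulfur atom S3. This sulfur bears a methyl group and a doubly bonded oxygen, and both stay on it from reactant to product. In the same step the new bond C4-S3 forms and the bond C9-O7 breaks. C4-C1 drops to a single bond, C1-C9 rises to a double bond, and O7-S3 rises to a double bond. At the transition state the reacting atoms form a ring of five atoms. The one group that is changed stands on C1: the trimethylsilyl member has a trimethylsilyl group there, bound through silicon, and the tert-butoxy member has a tert-butoxy group, bound through its oxygen. C1 is the central atom of the allyl unit, next to C4 and next to C9, the two carbons at which a bond forms or breaks. In each product C1 keeps its group and is doubly bonded to the methylene end C9, while C4 links C1 to S3, which now carries the methyl group and two doubly bonded oxygens.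

A gap is called only where it is larger than 1.0 kcal/mol; the barriers are given at B3LYP-D3(BJ)/def2-SVP, in the gas phase, all of them; no structure is optimised anew for the other kind of energy: geometries and harmonic frequencies are those of B3LYP-D3(BJ)/def2-SVP; either member's barrier starts from the reactant at its lowest located minimum; the free energies are for 298.15 K, each molecule taken as an ideal gas at 1 atm.

For the trimethylsilyl member the barrier in electronic energy is 33.7 kcal/mol, for the tert-butoxy member it is 42.4 kcal/mol: the trimethylsilyl member has the lower barrier, by 8.7 kcal/mol.

In free energy one finds a barrier of 33.5 kcal/mol for the trimethylsilyl member and of 40.8 kcal/mol for the tert-butoxy member; between the two lies a gap of 7.3 kcal/mol, the trimethylsilyl member being the lower.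

From electronic energy to free energy the trimethylsilyl member's barrier moves by -0.2 kcal/mol and the tert-butoxy member's by -1.6 kcal/mol: the gap (the tert-butoxy member's barrier less the trimethylsilyl member's) goes from +8.7 kcal/mol to +7.3 kcal/mol and so moves by 1.4 kcal/mol.

Taking the counted pairs of the class together, 97 pairs of 65 reactions, 0.5 kcal/mol is the median size of a barrier's move and 0.7 kcal/mol that of a gap's; eight of ten gaps move by 1.4 kcal/mol or less; the order that is called in electronic energy, in 66 pairs, stands in free energy in 44, is turned round in none and is too close to call in 22; this pair is among those counted.

When a further pair of the class is taken up, carry the gap over from electronic energy to free energy unchanged and allow 1.4 kcal/mol, which covers eight cases of ten; the barriers themselves move no further in this class: 0.5 kcal/mol in the median against 0.7 kcal/mol; none of these numbers says how accurate the harmonic treatment is.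

The gap of this pair moves by 1.4 kcal/mol, which lies within the 1.4 kcal/mol that covers eight cases of ten; the trimethylsilyl member has the lower barrier in electronic energy and in free energy alike: the order holds.

How often such an estimate holds was counted on some computed cases of the class; for further cases it may hold less often.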